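`CCOC(=O)/[CH:9]=[CH:3]/[O:1][CH2:6][C:2]#[CH:4]>>CCOC(=O)[C@H:9]([CH:4]=[C:2]=[CH2:6])[CH:3]=[O:1]`

`COC(=O)c1ccc(/[CH:9]=[CH:3]/[O:1][CH2:6][C:2]#[CH:4])cc1>>COC(=O)c1ccc([C@H:9]([CH:4]=[C:2]=[CH2:6])[CH:3]=[O:1])cc1`

Each of the two reactions drawn here, read from left to right, is a propargyl Claisen-type [3,3]-sigmatropic rearrangement to an allene.

A single group separates the two structures, and it stands on C9: the ethoxycarbonyl member carries an ethoxycarbonyl group there, the 4-(methoxycarbonyl)phenyl member a 4-(methoxycarbonyl)phenyl group. In the ethoxycarbonyl member the ester carbonyl carbon is bonded directly to C9; in the 4-(methoxycarbonyl)phenyl member a benzene ring is bonded to C9 and bears the methoxycarbonyl group at the para position. Both reactants share the rest: an ether in which O1 links the vinyl carbon C3 to the methylene carbon C6, with C3 double-bonded to C9 in the trans arrangement and C6 attached to the terminal alkyne C2-C4. Read along the chain, C9, C3, O1, C6, C2 and C4 are six atoms in a row. In both reactions the C9-C4 bond forms between the two ends of this chain, and the O1-C6 bond breaks. C3-O1 rises to a double bond, C9-C3 drops to a single bond, C6-C2 rises to a double bond, and C2-C4 drops from a triple to a double bond. The varied group thus sits on an atom that gains a bond. Each product is an aldehyde with C3 as its carbonyl carbon and O1 as its oxygen. Its C9 is a stereocentre bearing hydrogen, C3, the varied group and an allene chain of C4, C2 and C6, which ends in the methylene carbon C6.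

A barrier means, for both members, the height above the reactant at its lowest located minimum; all barriers here come from one level, B3LYP-D3(BJ)/def2-SVP, in the gas phase; at 1.0 kcal/mol or less a gap counts as too close to call; one set of geometries, from B3LYP-D3(BJ)/def2-SVP, serves both kinds of energy, and the harmonic frequencies come from there too; the free energies are for 298.15 K, each molecule taken as an ideal gas at 1 atm. For the ethoxycarbonyl member the barrier in electronic energy is 30.2 kcal/mol, for the 4-(methoxycarbonyl)phenyl member it is 27.1 kcal/mol; the 4-(methoxycarbonyl)phenyl member's is the lower by 3.1 kcal/mol. The ethoxycarbonyl member comes to a barrier of 28.4 kcal/mol in free energy, the 4-(methoxycarbonyl)phenyl member to one of 25.9 kcal/mol; the gap is 2.5 kcal/mol, and the lower barrier is the 4-(methoxycarbonyl)phenyl member's. From electronic energy to free energy the ethoxycarbonyl member's barrier moves by -1.8 kcal/mol and the 4-(methoxycarbonyl)phenyl member's by -1.2 kcal/mol; the 4-(methoxycarbonyl)phenyl member's barrier less the ethoxycarbonyl member's makes a gap of -3.1 kcal/mol before the change and of -2.5 kcal/mol after, a move of 0.6 kcal/mol. Taking the counted pairs of the class together, 79 pairs of 54 reactions, a barrier's move has a median size of 1.0 kcal/mol, a gap's move one of 0.5 kcal/mol, and eight of ten gaps move by no more than 1.0 kcal/mol; the order that is called in electronic energy, in 64 pairs, stands in free energy in 62, is turned round in none and is too close to call in 2; the count takes in this pair too. Should a further pair of this class come up, carry the gap over from electronic energy to free energy unchanged and allow 1.0 kcal/mol, which covers eight cases of ten; against a gap's 0.5 kcal/mol, a barrier's own median move is 1.0 kcal/mol: twice as much or more; these numbers leave aside how near the harmonic treatment comes to the truth. This pair's gap moves by 0.6 kcal/mol, within the allowance of 1.0 kcal/mol; the order of the two holds, with the 4-(methoxycarbonyl)phenyl member the lower in electronic energy as in free energy.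

How often such an estimate holds was counted on some computed cases of the class; for further cases it may hold less often.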